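`CC(=O)c1ccc([C@H:8]2[CH:3]=[CH:1][CH2:2][O:7][S@@:5]2=O)cc1>>CC(=O)c1ccc(/[CH:8]=[CH:3]/[CH:1]=[CH2:2])cc1.O=[S:5]=[O:7]`

`O=C(C(F)(F)F)[C@@H:8]1[CH:3]=[CH:1][CH2:2][O:7][S@:5]1=O>>O=C(C(F)(F)F)/[CH:8]=[CH:3]/[CH:1]=[CH2:2].O=[S:5]=[O:7]`

The two reactions drawn here belong to one class: read from left to right, each is a retro-hetero-Diels-Alder loss of sulfur dioxide from a sultine to a diene.

The two structures differ at one position, the group on C8. The 4-acetylphenyl member carries there a benzene ring with an acetyl group at its para position, and the trifluoroacetyl member carries a carbonyl carbon that bears a trifluoromethyl group. The rest of the reactant is shared. Each molecule is built on a ring of six atoms, running C8, C3, C1, C2, O7, S5. C3 and C1 are joined by a double bond, C2 is a methylene carbon, O7 links C2 to the sulfur atom S5, and S5 bears one oxygen outside the ring. C8 holds one hydrogen and is bonded to S5, which closes the ring.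

In both reactions C8-S5 breaks and C2-O7 breaks. C8-C3 rises to a double bond, C1-C2 rises to a double bond, C3-C1 drops to a single bond, and O7-S5 rises to a double bond. The changed group sits directly on C8, an atom that loses its bond to S5. The products of each reaction are sulfur dioxide, which holds S5, O7 and the oxygen from outside the ring, and an open-chain diene running C8, C3, C1, C2. That diene ends in a methylene group at C2, has its C8-C3 double bond drawn trans, and keeps the varied group on C8.

Both media use one set of geometries, optimised in the gas phase; the numbers compared are electronic energies at B3LYP-D3(BJ)/def2-SVP; the two barriers have the same kind of zero: the reactant at its lowest located minimum; gaps of 1.0 kcal/mol or less are left uncalled.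

In the gas phase the barrier is 17.3 kcal/mol for the 4-acetylphenyl member and 14.1 kcal/mol for the trifluoroacetyl member: the two lie 3.2 kcal/mol apart, and the trifluoroacetyl member has the lower barrier.

The barriers in a conductor-like polarizable continuum model of toluene are 17.6 kcal/mol for the 4-acetylphenyl member and 14.2 kcal/mol for the trifluoroacetyl member: the two lie 3.4 kcal/mol apart, and the trifluoroacetyl member has the lower barrier.

The change from the gas phase to the conductor-like model of toluene moves the 4-acetylphenyl member's barrier by +0.3 kcal/mol and the trifluoroacetyl member's by +0.1 kcal/mol; with its sign, as the trifluoroacetyl member's barrier less the 4-acetylphenyl member's, the gap reads -3.2 kcal/mol and then -3.4 kcal/mol: a move of 0.2 kcal/mol.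

Taking the counted pairs of the class together, 289 pairs of 249 reactions, the sizes of the moves have these medians: 0.3 kcal/mol for a barrier, 0.2 kcal/mol for a gap; for eight of ten gaps the move is 0.5 kcal/mol or less; 148 of the pairs have a gap that is called in the gas phase: in the conductor-like model of toluene the order is kept in 138 of these, turned round in none and too close to call in 10; the count takes in this pair too.

Turning to a further pair of the class, carry the gap over from the gas phase to the conductor-like model of toluene unchanged and allow 0.5 kcal/mol, which covers eight cases of ten; against a gap's 0.2 kcal/mol, a barrier's own median move is 0.3 kcal/mol: more, but not twice as much; how true the continuum model is lies outside these numbers.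

This pair's own move of the gap, 0.2 kcal/mol, lies within the 0.5 kcal/mol that covers eight cases of ten; the trifluoroacetyl member has the lower barrier in the gas phase and in the conductor-like model of toluene alike: the order holds.

How often such an estimate holds was counted on some computed cases of the class; for further cases it may hold less often.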